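Begin with what you can read off the drawing. You have a four-membered ring with a ketone carbonyl in it, two methyl groups on the ring carbon next to that carbonyl, and a trifluoroacetyl group on the alkene carbon beside the methyl-bearing one. The other alkene carbon carries a single hydrogen. Here is the step, with the reacting atoms labelled: `C[C:7]1(C)[C:3](=O)[CH:1]=[C:8]1C(=O)C(F)(F)F>>C[C:7](C)=[C:8](C(=O)C(F)(F)F)[CH:1]=[C:3]=O`. The step drawn here, read from left to right, is an electrocyclic ring opening of a cyclobutenone to a vinylketene.

So C7 holds the two methyl groups, C3 is the carbonyl carbon, C1 holds the hydrogen and C8 holds the trifluoroacetyl group. What has to change? C3-C7 breaks, C3-C1 rises to a double bond, C8-C7 rises to a double bond and C1-C8 drops to a single bond.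

What could you say from the structures alone? The forecaster reasoned that the breaking of C3-C7 and the shift of the double bonds would run as one event, with no intermediate along the way. It thought that the two methyl groups on C7 would lower the energy of the transition state with the growth of the new double bond. The forecaster judged that the trifluoroacetyl group should stabilise the delocalised transition state somewhat, but it also expected less electron density in the ring double bond. The forecaster inferred a barrier typical of thermal openings of such rings. It reasoned that the vinylketene would lie roughly level with the ring or slightly above it, so the transition state should sit near the middle of the path.

What yardstick do we use from here on? Barriers are counted from the minimum at the reactant end of the path; unless something else is named they are given in electronic energy, in the gas phase, at B3LYP-D3(BJ)/def2-SVP. Also, by bond order is meant the Wiberg bond order in the IAO basis.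

Now walk along the path, and keep your eye on C3-C7. At 2% of the stretch of the path in which the bonds change the electronic energy at B3LYP-D3(BJ)/def2-SVP in the gas phase is 11.6 kcal/mol above the minimum at the reactant end of the path, with C3-C7 at 1.66 Å (bond order 0.84).

Where does the transition state lie? The transition state lies at 46% of the stretch of the path in which the bonds change. And where does C3-C7 reach the middle of its change? C3-C7 reaches half of its change at 42% of that stretch. The blind forecast that the transition state would be central holds: judged by how far the bond changes have come, the transition state is central.

How high is that saddle point? The calculation gives a 27.0 kcal/mol barrier in electronic energy above the minimum at the reactant end of the path at B3LYP-D3(BJ)/def2-SVP in the gas phase. Beside it stands a 31.2 kcal/mol barrier in electronic energy above the minimum at the reactant end of the path at ωB97M-V/def2-TZVP//B3LYP-D3(BJ)/def2-SVP in the gas phase. As for the height, the blind forecast of 30.0 kcal/mol for the barrier in electronic energy above the minimum at the reactant end of the path at B3LYP-D3(BJ)/def2-SVP in the gas phase was 3.0 kcal/mol too high. Regarding the form of the path: the blind forecast that the path would run in one stage holds: the path runs in one stage.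

Now look at C3-C7 once more. At 95% of the stretch of the path in which the bonds change the electronic energy at B3LYP-D3(BJ)/def2-SVP in the gas phase is 15.2 kcal/mol above the minimum at the reactant end of the path, with C3-C7 at 2.53 Å (bond order 0.09). The point at 95% of that stretch is not the path's end: its energy stands 19.2 kcal/mol above the minimum at the product end of the path. The step has a -4.0 kcal/mol reaction energy in electronic energy between the minima at the two ends of the path at B3LYP-D3(BJ)/def2-SVP in the gas phase.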